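In `CC(C)(C)[S:9][O:4][CH2:2][C:1]#[C:8]C(F)(F)F>>CC(C)(C)[S@@:9](=[O:4])[C:8](C(F)(F)F)=[C:1]=[CH2:2]`, C8-S9 has to form and C2-O4 has to break. Read off the drawing, S9 keeps O4, their bond going from single to double, and takes on a new partner at C8, the triple-bond carbon two bonds away from C2, while C2 ends as the methylene end of a chain of three carbons joined by double bonds. The path from S9 through O4, C2 and C1 to C8 runs over five atoms, and the new bond closes that circuit.

The other member is `CC[C:8]#[C:1][CH2:2][O:4][S:9]C(C)(C)C`. One group differs: the trifluoromethyl group on C8 is replaced here by an ethyl group. C8 gains a bond, and the varied group stands directly on it. Before anything is said about that group, a sceptic wants three things settled. How high is the barrier in each member? What does each transition state look like, bond by bond and atom by atom? And where does each step end?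

Energies need a convention. Unless the sentence names something else, read every energy as electronic energy at ωB97M-V/def2-TZVP on geometries from B3LYP-D3(BJ)/def2-SVP in the gas phase and every barrier as measured from the reactant at its lowest located minimum. In the calculation, from the trifluoromethyl member to the ethyl member the barrier in electronic energy above the reactant at its lowest located minimum at ωB97M-V/def2-TZVP//B3LYP-D3(BJ)/def2-SVP in the gas phase goes up by 9.9 kcal/mol, from 13.3 kcal/mol to 23.2 kcal/mol.

Two barriers name no bond, and the transition states have to be opened up. Bond orders are Wiberg bond orders in the IAO basis and charges are IAO charges, at B3LYP-D3(BJ)/def2-SVP. The group stands on C8. The bond to ask about next is C8-S9: how does it stand against C2-O4 in the trifluoromethyl member? At the transition state of the trifluoromethyl member, C2-O4 is less advanced than C8-S9. And the two bonds on average, member against member? The mean share of their change in bond order that the two forming and breaking bonds have made at the transition state of the trifluoromethyl member, 62%, is larger than that at the transition state of the ethyl member, 52%. How evenly do they change? The synchronicity at the transition state of the trifluoromethyl member, 0.66, is smaller than that at the transition state of the ethyl member, 0.91. Where on the path does each saddle point stand? The transition state of the trifluoromethyl member is late, while the transition state of the ethyl member is central.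

Then the atoms, one at a time, beginning with the carbon that carries the varied group. The charge on C8 at the transition state of the trifluoromethyl member, -0.23 e, is more negative than that at the transition state of the ethyl member, -0.07 e. S9 is the atom that bonds to that carbon, and the charge on S9 at the transition state of the trifluoromethyl member, 0.79 e, is more positive than that at the transition state of the ethyl member, 0.64 e. O4 stays on S9 as it parts from C2, and the charge on O4 at the transition state of the trifluoromethyl member, -0.64 e, is more positive than that at the transition state of the ethyl member, -0.68 e.

Where does each step end? The reaction energy in electronic energy between the reactant and the product, each at its lowest located minimum at ωB97M-V/def2-TZVP//B3LYP-D3(BJ)/def2-SVP in the gas phase for the ethyl member, -3.5 kcal/mol, is higher than that for the trifluoromethyl member, -6.6 kcal/mol. Does the difference in barrier hang on the method used? The calculation also has it that the barrier in electronic energy above the reactant at its lowest located minimum at B3LYP-D3(BJ)/def2-SVP in the gas phase for the trifluoromethyl member, 15.4 kcal/mol, is lower than that for the ethyl member, 21.2 kcal/mol.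

What charge does C2 carry, at the carbon end of the bond that breaks? The charge on C2 at the transition state of the trifluoromethyl member, -0.10 e, is more positive than that at the transition state of the ethyl member, -0.15 e. Does the barrier go with the charge on C2 in this pair? In this pair the lower barrier in electronic energy above the reactant at its lowest located minimum at ωB97M-V/def2-TZVP//B3LYP-D3(BJ)/def2-SVP in the gas phase goes with the less negative charge on C2 at the transition state.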